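`C[Si](C)(C)[N:8]=[N+:9]=[N-:7].[CH:4]#[CH:2]`

A trimethylsilyl group sits on N8 of the azide, and one hydrogen sits on each of C2 and C4 of the alkyne: `C[Si](C)(C)[N:8]=[N+:9]=[N-:7].[CH:4]#[CH:2]>>C[Si](C)(C)[n:8]1[n:9][n:7][cH:2][cH:4]1`.

As drawn, from left to right, this step is a 1,3-dipolar cycloaddition of an azide to an alkyne.

What are the two molecules? The left one is `C[Si](C)(C)[N:8]=[N+:9]=[N-:7]`, trimethylsilyl azide: a silicon atom bears three methyl groups and is joined to N8, which starts the chain N8, N9, N7. Double bonds are drawn along this chain, with a formal positive charge on N9 and a formal negative charge on N7. The right one is `[CH:4]#[CH:2]`, ethyne, in which a triple bond joins C4 and C2.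

Which bonds are new? Two bonds form, each between an end of the azide chain and a carbon of the alkyne: N8-C4 and N7-C2. N9, the central atom of the chain, takes no new partner. No bond breaks and no atom leaves.

Does it matter which carbon goes to which end of the chain? The ends of the chain differ, but C2 and C4 carry the same atoms, so either pairing leads to one and the same structure.

What shape do the reacting atoms take at the saddle point? N8, N9, N7, C2 and C4 form a ring of five atoms there.

What is new in the product? In `C[Si](C)(C)[n:8]1[cH:4][cH:2][n:7][n:9]1`, N8-C4 and N7-C2 close a five-membered ring. N8 now bears the trimethylsilyl group and two ring neighbours, N9 and N7 carry no substituent, and C2 and C4 each keep their hydrogen.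

Both barriers are electronic energies in the gas phase, counted from the separated molecules, on geometries from B3LYP-D3(BJ)/def2-SVP.

The barrier of this step: 16.0 kcal/mol at B3LYP-D3(BJ)/def2-SVP; 19.3 kcal/mol at B3LYP-D3(BJ)/def2-TZVP; the move, +3.3 kcal/mol.

Eight of ten of the 125 steps of its class computed alike show a move between +3.0 kcal/mol and +4.8 kcal/mol, with a median of +3.6 kcal/mol: this step lies inside that span.

In eight of ten or more of these steps the class's median, added to the barrier at B3LYP-D3(BJ)/def2-SVP, gave the barrier at B3LYP-D3(BJ)/def2-TZVP to within 1.2 kcal/mol: on a next step of the class computed alike allow for that much.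

This step's own sum, 19.6 kcal/mol, misses its barrier at B3LYP-D3(BJ)/def2-TZVP by 0.3 kcal/mol: within the allowance.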